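The hydrogen member: `C[C:1](C)=[O+:2][O-:9].C[OH:5]>>C[C:1](C)([O:2][OH:9])[O:5]C`

The acetoxy member: `CC(=O)OC[C:1](COC(C)=O)=[O+:2][O-:9].C[OH:5]>>CC(=O)OC[C:1](COC(C)=O)([O:2][OH:9])[O:5]C`

The pair shown is made of two reactions of a single class: from left to right as drawn, an addition of the O-H bond of a single water or alcohol molecule across a carbonyl oxide, computed in the gas phase each time.

Both reactions have the same alcohol, `C[OH:5]`, on the left-hand side, and the same named atoms C1, O2, O9, O5 and H5. Beside the alcohol stands a carbonyl oxide: `C[C:1](C)=[O+:2][O-:9]` in the hydrogen member, `CC(=O)OC[C:1](COC(C)=O)=[O+:2][O-:9]` in the acetoxy member. In it, C1 is double-bonded to O2, which carries the formal positive charge, and O2 is bonded to the terminal O9, which carries the formal negative charge.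

The right-hand side is one neutral molecule: `C[O:5][C:1](C)(C)[O:2][OH:9]` in the hydrogen member, `C[O:5][C:1](COC(C)=O)(COC(C)=O)[O:2][OH:9]` in the acetoxy member. Two bonds are new there, C1-O5 and O9-H5. O5-H5 is gone, and C1-O2 drops to a single bond. The formal charges on O2 and O9 are gone too. C1 now carries a methoxy group through O5 and a hydroperoxy chain through O2, with H5 at its end on O9.

Between the members, one group changes. Each of the two carbons attached to C1 is a methyl carbon in the hydrogen member; in the acetoxy member, each carries an acetoxy group in place of one hydrogen. The ester oxygen of that group is bonded to a methylene carbon, and the methylene carbon is bonded to C1. The changed group is thus attached to a neighbour of C1, one carbon removed from it, on the left-hand side and on the right-hand side alike.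

The reaction energies compared are electronic ones, from the single level B3LYP-D3(BJ)/def2-SVP; for both members the reaction energy is taken between the separate, relaxed molecules of the two sides, right-hand side less left-hand side; structures are not part of the comparison: reactants and products are the gas-phase ones in both media; lower means more negative or less positive, and a lower member is named only where the two differ by more than 1.0 kcal/mol.

For the reaction energy in the gas phase the calculation returns -43.7 kcal/mol for the hydrogen member and -47.6 kcal/mol for the acetoxy member, so that the acetoxy member lies 3.9 kcal/mol lower.

Taken in a conductor-like polarizable continuum model of acetonitrile, the reaction energy is -36.3 kcal/mol in the hydrogen member's case and -43.5 kcal/mol in the acetoxy member's; the two differ by 7.2 kcal/mol, with the acetoxy member the lower.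

Run the acetoxy member's reaction forwards and the hydrogen member's backwards, on paper: the energy of that exchange is the acetoxy member's reaction energy less the hydrogen member's.

The hydrogen member's reaction energy shifts by +7.4 kcal/mol between the gas phase and the conductor-like model of acetonitrile; the acetoxy member's shifts by +4.1 kcal/mol; that takes the difference from -3.9 kcal/mol to -7.2 kcal/mol: a change of 3.3 kcal/mol.

The count for this class covers 132 pairs built from 95 reactions: the median sizes are 6.8 kcal/mol for the shift of a reaction energy and 0.6 kcal/mol for the change of a difference; in eight pairs out of ten the change stays at 1.6 kcal/mol or less; a lower member can be named in the gas phase in 87 pairs: in the conductor-like model of acetonitrile the same member is lower in 79, the other in none, and the call is too close in 8; that count includes this pair.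

If the pair is a new one of this class, estimate the difference in the conductor-like model of acetonitrile by the one in the gas phase; eight times out of ten the two lie within 1.6 kcal/mol; in 79 of the 87 ranked pairs the lower member stays the same; for a single reaction energy the median shift is 6.8 kcal/mol, two times the difference's 0.6 kcal/mol or more; the accuracy of the continuum model is not what these counts test.

For this pair the rule is off by 3.3 kcal/mol, a miss outside the 1.6 kcal/mol that covers eight pairs in ten; the acetoxy member stays the lower member, in the gas phase and in the conductor-like model of acetonitrile.

How often such an estimate holds was counted on some computed cases of the class; for further cases it may hold less often.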